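How high is the barrier for `C/[C:10](=[CH:6]/[CH-:5][N+:8](c1cccnc1)=[CH2:1])[CH3:7]>>C[C:10](/[CH:6]=[CH:5]\[N:8](c1cccnc1)[CH3:1])=[CH2:7]`, and does that number depend on the level of theory?

Let us begin with the bonds. H7-C7 breaks and H7-C1 forms, so H7 passes from the methyl carbon C7 to the methylene carbon C1. The atoms between those two carbons rearrange as well. In the reactant, N8 carries the formal plus charge and is double-bonded to C1, C5 next to it carries the formal minus charge, and C10-C6 is a double bond. In the product both formal charges are gone. C7-C10 rises to a double bond, and C6-C5 rises to a double bond. C10-C6 drops to a single bond, and N8-C1 drops to a single bond. C1 ends up as a methyl group on N8, which keeps its pyridine ring, and C7 ends up as the methylene end of the diene.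

As drawn, from left to right, this step is a [1,6] shift of hydrogen from a methyl group, cis to the dipole on the far carbon of the vinyl group, to the methylene end of a vinyl azomethine ylide, giving an N-methyl-1-aminodiene.

Now we can ask your question properly. How high is the saddle point on the way from C7 to C1? What is the energy of the whole step? And how much do those two numbers differ from one level of theory to another?

The saddle point and the minima on both sides were optimised at B3LYP-D3(BJ)/def2-SVP in the gas phase, and each other level here is a single point on those structures. What follows is electronic energy at B3LYP-D3(BJ)/def2-SVP in the gas phase, with each barrier counted from the reactant at its lowest located minimum, wherever nothing else is named.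

For the climb to the saddle point, the calculation finds a 4.1 kcal/mol barrier above the reactant at its lowest located minimum, in electronic energy at B3LYP-D3(BJ)/def2-SVP in the gas phase. For the whole step, it has a reaction energy of -25.2 kcal/mol between the reactant and the product, each at its lowest located minimum, in electronic energy at B3LYP-D3(BJ)/def2-SVP in the gas phase.

Next, take the single point that leaves out the dispersion term, which gives a 5.5 kcal/mol barrier above the reactant at its lowest located minimum, in electronic energy at B3LYP/def2-SVP//B3LYP-D3(BJ)/def2-SVP in the gas phase. The whole step there comes to a reaction energy of -24.0 kcal/mol between the reactant and the product, each at its lowest located minimum, in electronic energy at B3LYP/def2-SVP//B3LYP-D3(BJ)/def2-SVP in the gas phase. At B3LYP-D3(BJ)/def2-SVP, in electronic energy, the D3(BJ) dispersion term lowers the barrier, counted from the reactant at its lowest located minimum, by 1.4 kcal/mol.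

The remaining single point changes both the method and the basis set, and it gives a 3.9 kcal/mol barrier above the reactant at its lowest located minimum, in electronic energy at M06-2X/6-31G(d)//B3LYP-D3(BJ)/def2-SVP in the gas phase. For the whole step, this single point has a reaction energy of -30.4 kcal/mol between the reactant and the product, each at its lowest located minimum, in electronic energy at M06-2X/6-31G(d)//B3LYP-D3(BJ)/def2-SVP in the gas phase. From B3LYP-D3(BJ)/def2-SVP to M06-2X/6-31G(d)//B3LYP-D3(BJ)/def2-SVP the barrier, counted from the reactant at its lowest located minimum, moves by 0.2 kcal/mol: the two values count as about the same; both barriers are in electronic energy in the gas phase.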